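Look at what is drawn on the board. In `[S-:4][N+:9]#[C:7]c1ccccc1` a phenyl ring sits on C7, C7 is joined to N9, and S4 stands at the end of the chain. As drawn, N9 carries a positive charge and S4 a negative one. In `[CH:6]#[C:3]CC(C)C` an isobutyl group sits on C3, and C6 carries a hydrogen. Written out, the step is `c1ccc([C:7]#[N+:9][S-:4])cc1.CC(C)C[C:3]#[CH:6]>>CC(C)C[c:3]1[c:7](-c2ccccc2)[n:9][s:4][cH:6]1`. The step drawn here, read from left to right, is a 1,3-dipolar cycloaddition of a nitrile sulfide to an alkyne. Two bonds form, C7-C3 and S4-C6. The product is a five-membered ring with the phenyl and isobutyl groups on neighbouring carbons.

How high should the climb be? The forecaster reasoned that a weakly bound dipole with a small frontier gap should face a lowered barrier. The isobutyl group was thought to slow the addition slightly as a mild donor. A phenyl group conjugated with the dipole should raise the barrier a little. The forecaster judged that sulfur arriving at the unsubstituted carbon would ease the approach. And the energy of the whole step? It should be negative because two pi bonds would be traded for two sigma bonds. The forecaster reasoned that consuming the fragile charged dipole would push it further down.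

Before any number, you need the ground rules: unless something else is named, an energy here is an electronic energy at ωB97M-V/def2-TZVP on geometries from B3LYP-D3(BJ)/def2-SVP in the gas phase and a barrier is counted from the separated molecules. So what does the saddle point cost you? The calculation arrives at a barrier of 12.1 kcal/mol above the separated molecules, in electronic energy at ωB97M-V/def2-TZVP//B3LYP-D3(BJ)/def2-SVP in the gas phase. The blind forecast of 17.0 kcal/mol for the barrier in electronic energy above the separated molecules at ωB97M-V/def2-TZVP//B3LYP-D3(BJ)/def2-SVP in the gas phase turned out 4.9 kcal/mol too high.

But which kind of energy do you mean when you say "the barrier"? Take the next kind and you have a barrier of 12.8 kcal/mol above the separated molecules, in electronic energy with zero-point energy at ωB97M-V/def2-TZVP//B3LYP-D3(BJ)/def2-SVP in the gas phase. Then comes a barrier of 12.5 kcal/mol above the separated molecules, in enthalpy at ωB97M-V/def2-TZVP//B3LYP-D3(BJ)/def2-SVP in the gas phase. Now step across to free energy, where you find a barrier of 24.8 kcal/mol above the separated molecules, in free energy (harmonic, 1 atm) at ωB97M-V/def2-TZVP//B3LYP-D3(BJ)/def2-SVP in the gas phase.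

What about the soft vibrations? The treatment of low modes after Grimme gives each vibration an entropy between that of a harmonic oscillator and that of a free rotor, closer to the rotor the softer the vibration, while zero-point energy and enthalpy stay harmonic. That treatment yields a barrier of 26.1 kcal/mol above the separated molecules, in free energy (low modes after Grimme, 1 atm) at ωB97M-V/def2-TZVP//B3LYP-D3(BJ)/def2-SVP in the gas phase. The standard state is the last thing you can change here. The harmonic count then gives a barrier of 22.9 kcal/mol above the separated molecules, in free energy (harmonic, 1 M) at ωB97M-V/def2-TZVP//B3LYP-D3(BJ)/def2-SVP in the gas phase, and the Grimme count gives a barrier of 24.2 kcal/mol above the separated molecules, in free energy (low modes after Grimme, 1 M) at ωB97M-V/def2-TZVP//B3LYP-D3(BJ)/def2-SVP in the gas phase.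

From where do you count? Everything so far starts at the separated molecules. The two partners also form a complex. From that minimum the calculation has a barrier of 19.5 kcal/mol above the complex of the two partners, in electronic energy at ωB97M-V/def2-TZVP//B3LYP-D3(BJ)/def2-SVP in the gas phase. The same zero yields a barrier of 20.9 kcal/mol above the complex of the two partners, in free energy (harmonic, 1 atm) at ωB97M-V/def2-TZVP//B3LYP-D3(BJ)/def2-SVP in the gas phase. How far apart do the two zeros lie? Counted from the complex of the two partners the barrier in electronic energy at B3LYP-D3(BJ)/def2-SVP in the gas phase is 8.7 kcal/mol higher than counted from the separated molecules. One caution: in a basis of this size each partner borrows the other's basis functions once the two are close, which lowers the complex and the transition state by a few kcal/mol against the separated molecules (basis-set superposition).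

Where does the step lead? The step has a reaction energy that comes to -68.5 kcal/mol between the minima at the two ends of the path, in electronic energy at B3LYP-D3(BJ)/def2-SVP in the gas phase. The path shows a reaction energy that comes to -76.8 kcal/mol between the minima at the two ends of the path, in electronic energy at ωB97M-V/def2-TZVP//B3LYP-D3(BJ)/def2-SVP in the gas phase. The molecules show a reaction energy that comes to -84.2 kcal/mol between the separate, relaxed molecules of the two sides, in electronic energy at ωB97M-V/def2-TZVP//B3LYP-D3(BJ)/def2-SVP in the gas phase. The blind forecast of -68.0 kcal/mol for the reaction energy in electronic energy between the separate, relaxed molecules of the two sides at ωB97M-V/def2-TZVP//B3LYP-D3(BJ)/def2-SVP in the gas phase turned out 16.2 kcal/mol too high.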